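Question: which bonds change in this ring-opening step of a substituted three-membered carbon ring, and how far apart do its barriers lie for two kinds of calculation on one set of geometries? The reactant `N#C[CH2:2][C:7]1(O)C[CH2:4]1` holds a three-membered carbon ring in which C7 carries a hydroxyl group and a cyanomethyl arm, and the product is `N#C/[CH:2]=[C:7](\O)C[CH3:4]`. Sorted by what happens to the bonds, this step stands with steps that start from one molecule, from two public data sets, recomputed alike, in which likewise a carbon-hydrogen bond forms, a carbon-carbon bond breaks, a carbon-hydrogen bond breaks and a carbon-carbon single bond becomes a double bond. For the class it counts which bonds change and which of them share an atom, nothing else in the molecule; no member has more than 10 non-hydrogen atoms. C2 is the methylene carbon of that arm: it stands between the cyano group and C7, and it bears H2 and a second hydrogen. C4 is a ring methylene carbon, bonded to C7 and to the third ring carbon, which carries no label. C2 and C4 share C7 as their neighbour. In the step C2-H2 breaks and C4-H2 forms, and H2 ends on the former ring carbon. C7-C4 breaks, which opens the ring, and C7-C2 rises to a double bond. At the saddle point the reacting atoms C2, H2, C4 and C7 form a ring of four atoms. New in the product is the double bond C7-C2: C2 now bears the cyano group and one hydrogen, and C7 bears the hydroxyl group and an ethyl group, whose methyl end is C4 with the former H2. Both barriers are electronic energies in the gas phase, counted from the minimum at the reactant end of the path, on geometries from B3LYP-D3(BJ)/def2-SVP. At B3LYP/def2-SVP this step's barrier is 75.7 kcal/mol, at B3LYP-D3(BJ)/def2-SVP 75.5 kcal/mol: a move by -0.2 kcal/mol. The class's own record, 309 steps computed alike: a median move of -0.2 kcal/mol, eight of ten from -0.6 kcal/mol to +0.3 kcal/mol: this step lies inside that span. The class's median move is small, -0.2 kcal/mol, so it is the allowance that counts; the barrier at B3LYP-D3(BJ)/def2-SVP of a next step computed alike is estimated by its barrier at B3LYP/def2-SVP with the class's median added, give or take 0.5 kcal/mol: of the steps counted, eight of ten or more bear that out. With nothing added this step's barriers at B3LYP/def2-SVP and at B3LYP-D3(BJ)/def2-SVP lie 0.2 kcal/mol apart; once the median is added the distance is 0.0 kcal/mol (the sum: 75.5 kcal/mol): within the allowance. This step is one of the 309 steps counted.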